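Question: how closely can the barrier of the step `C[c:9]1[c:5](N)o[cH:7][c:8]1N>>C[C:9]1=[C:8](N)[C@H:7]2O[C@:5]21N` be placed before its own calculation, and where does the calculation then put it?

What can be said about this barrier before anything is computed for this molecule? The drawings come first. The reactant `C[c:9]1[c:8](N)[cH:7]o[c:5]1N` is a ring of five atoms, four carbons and one oxygen. C5 and C7 are the two carbons bonded to the oxygen. C5 bears an amino group, C7 a hydrogen, C8 the second amino group and C9 the methyl group. In the product `C[C:9]1=[C:8](N)[C@H:7]2O[C@@:5]12N` the oxygen is still bonded to both C5 and C7, and C5-C7 forms as a new bond. C5, C7 and the oxygen are now a ring of three atoms, and C5, C7, C8 and C9 a ring of four. In the product C8-C9 is drawn as a double bond, while C5-C9 and C8-C7 are drawn as single bonds. One molecule goes in and one comes out.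

To which class does this change of bonds belong? The class is defined by the bonds that form and change their bond order (C5-C7 forms, and C5-C9 and C8-C9 and C8-C7 change their bond order), by one reactant molecule and by the RGD1 data set, computed anew at B3LYP-D3(BJ)/def2-SVP; nothing else is shared by rule. The numbers of the class are counted over the 39 reactions of this class from the RGD1 data set that we have computed anew, each with a path of our own that joins its two ends.

A word on the energies before they enter: energies are given in electronic energy at ωB97M-V/def2-TZVP//B3LYP-D3(BJ)/def2-SVP in the gas phase, unless something else is named, and a barrier is counted from the minimum at the reactant end of the path.

How close does such a card come when it is tried on its own entries? The test gives a mean absolute error of 5.7 kcal/mol for the card's own estimate of the barrier in electronic energy (the median of the other members), each member left out in turn. As a count of the near hits, for 23% of the members the left-out estimate lies within two kcal/mol of the calculated barrier.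

Where does the anchor lie? The card has a median barrier of the class of 86.2 kcal/mol in electronic energy above the minimum at the reactant end of the path. Around it stand a 10th-percentile barrier of the class of 75.5 kcal/mol and a 90th-percentile barrier of the class of 91.3 kcal/mol.

What does the card say for the present molecule? Here the class card's estimate of 86.3 kcal/mol for the barrier in electronic energy above the minimum at the reactant end of the path at ωB97M-V/def2-TZVP//B3LYP-D3(BJ)/def2-SVP in the gas phase, made without this reaction, came out 10.3 kcal/mol too high.

What does the molecule's own path show? The calculation finds a barrier of 76.0 kcal/mol in electronic energy above the minimum at the reactant end of the path at ωB97M-V/def2-TZVP//B3LYP-D3(BJ)/def2-SVP in the gas phase. From end to end, the path has a reaction energy of 57.0 kcal/mol in electronic energy between the minima at the two ends of the path at ωB97M-V/def2-TZVP//B3LYP-D3(BJ)/def2-SVP in the gas phase. On the place of the saddle point along the path, this is a central transition state.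

How far apart are C5 and C7 at the top? At the saddle point C5 and C7 form a ring of three atoms with the oxygen, while the reacting atoms C5, C7, C8 and C9 form a ring of four. The card holds a median C5-C7 length of 1.86 Å at the transition states of the class and a 10th-percentile C5-C7 length of 1.82 Å. For this molecule, the class card's estimate of 1.86 Å for C5-C7 at the transition state, made without this reaction, came out 0.03 Å too long. The optimised saddle point itself has a C5-C7 distance of 1.83 Å at the transition state.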